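Which groups sit on the reacting atoms of `C=C[CH2:8][CH2:2][S@:6](C)=[O:9]>>C=C[CH:8]=[CH2:2].C[S:6][OH:9]`?

As drawn, from left to right, this step is a sulfoxide syn elimination.

The reactant, `C=C[CH2:8][CH2:2][S@:6](C)=[O:9]`, is a sulfoxide. S6 carries a methyl group, O9 and an open chain of four carbons, and it is drawn as a stereocentre. C2 is the methylene end of that chain and is bonded to S6. C8 is the neighbouring methylene, and it carries a vinyl group. Of the two hydrogens on C8, one is named H8. C2 bears two hydrogens of its own, with C8 and S6 as its other neighbours.

How are the atoms that react linked as drawn? O9 and C8 share no bond. The connection runs from O9 through S6 and C2 to C8, and H8 stands on C8.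

Which bonds change? One bond forms, H8-O9. Two bonds break, H8-C8 and C2-S6. C8-C2 rises to a double bond, and S6-O9 drops to a single bond. All of this belongs to the same step. The vinyl group and the methyl group on sulfur carry no label and stand unchanged on both sides of the reaction.

What comes out? The step gives two molecules. One is butadiene, `C=C[CH:8]=[CH2:2]`, whose new double bond joins C8 to C2, with one hydrogen left on C8 and two on C2. The other is methanesulfenic acid, `C[S:6][OH:9]`, in which O9 now bears the former H8 and S6 holds only the methyl group and O9, so the stereocentre at S6 is gone.

The geometries come from B3LYP-D3(BJ)/def2-SVP; the barriers, electronic energies in the gas phase, count from the reactant at its lowest located minimum.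

+1.6 kcal/mol: by so much this step's barrier moves from M06-2X/def2-TZVP, 32.0 kcal/mol, to ωB97M-V/def2-TZVP, 33.6 kcal/mol.

Eight of ten of the 48 steps of its class computed alike show a move between +1.1 kcal/mol and +1.8 kcal/mol, with a median of +1.6 kcal/mol: this step lies inside that span.

Add the class's median to a barrier at M06-2X/def2-TZVP: in eight of ten or more of these steps the sum lay within 0.5 kcal/mol of the barrier at ωB97M-V/def2-TZVP; on a next step of the class allow for as much.

For this step the sum is 33.6 kcal/mol and the barrier at ωB97M-V/def2-TZVP 33.6 kcal/mol: 0.0 kcal/mol apart, within the allowance; with nothing added the two barriers lie 1.6 kcal/mol apart; this step is one of the 48 steps counted.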